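What could the forecaster see? The structures, the list of changing bonds, the method and the medium. It saw no energy, no length, no bond order. I start from the same place.

The reactant is `[OH:9][CH:1]1CO[CH2:6]1`. It is a ring of four atoms, three carbons and one oxygen, with a hydroxyl group on C1. The product is `[CH3:6]OC[CH:1]=[O:9]`, an open chain. I go through the bonds. C1-C6 breaks, and that opens the ring. O9-H9 breaks. C6-H9 forms, so C6 ends as a methyl carbon on the ether oxygen. O9-C1 rises to a double bond, and C1 ends as the aldehyde carbon. The reacting atoms are C1, C6, H9 and O9. They close a ring of four atoms at the transition state.

Now the forecast, retold. The forecaster reasoned that H9 would have to bridge two atoms still tied to each other through the breaking bond. It reasoned that such a cramped four-centre array should make the barrier intrinsically high. The forecaster thought that opening the small ring would take something off that barrier. It thought that the ether oxygen next to C6 would steady the character building up on C6, and that O9 would feed electron density into the new carbonyl group. The forecaster expected a reaction that releases energy, so the transition state should not be late. It pictured H9 roughly midway between O9 and C6, partly detached from O9, with the new bond to C6 expected to be still long. Weighing the two, the forecaster judged that the transition state would be central.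

I turn to the calculation, geometry before energy. I take the old bond to hydrogen. The optimised reactant has O9-H9 measuring 0.97 Å at the reactant end of the path, and the saddle point has O9-H9 measuring 1.33 Å at the transition state. The forecast of 1.25 Å for O9-H9 was 0.08 Å too short, which counts as a hit.

Next the new bond to hydrogen. The saddle point shows C6-H9 measuring 1.53 Å, and the path ends with C6-H9 measuring 1.11 Å at the product end of the path. For this distance, the blind forecast of 1.45 Å for C6-H9 at the transition state was 0.08 Å too short, which counts as a hit.

The ring bond comes next. I find C1-C6 measuring 1.55 Å at the reactant end of the path and C1-C6 measuring 1.92 Å at the transition state.

How high is the climb? A convention is needed: energies are given in electronic energy at M06-2X/def2-TZVP//B3LYP-D3(BJ)/def2-SVP in the gas phase, unless something else is named, and a barrier is counted from the minimum at the reactant end of the path. Across the methods, on the geometries optimised at B3LYP-D3(BJ)/def2-SVP, the saddle point's and those of the minima on both sides, the barrier in electronic energy above the minimum at the reactant end of the path in the gas phase comes to 80.2 kcal/mol at B3LYP-D3(BJ)/def2-SVP, 82.2 kcal/mol at ωB97M-V/def2-TZVP and 82.2 kcal/mol at M06-2X/def2-TZVP. The blind forecast of 60.0 kcal/mol for the barrier in electronic energy above the minimum at the reactant end of the path at M06-2X/def2-TZVP//B3LYP-D3(BJ)/def2-SVP in the gas phase was 22.2 kcal/mol too low.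

One question is left: where on the path does the saddle point sit? I need bond orders, and charges are IAO charges and bond orders are Wiberg bond orders in the IAO basis, at B3LYP-D3(BJ)/def2-SVP. Bond by bond, C6-H9 has covered 21% of the way to its product bond order at the transition state, O9-H9 has covered 72% of the way to its product bond order, and C1-C6 has covered 52% of the way to its product bond order. As a single figure, the three forming and breaking bonds have made 48% of their change in bond order on average. On the position, the blind forecast that the transition state would be central holds: this is a central transition state.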